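`C/[N:9]=[C:1](\c1ccoc1)[N:3]=[N+:5]=[N-:6]`

How does the step drawn below run along its path, and where does its transition state lie?

The reacting groups sit on one carbon, C1. This carbon carries three groups. The first is a furan ring, joined through a ring carbon that is not next to the oxygen. The second is the nitrogen N9, double-bonded to C1 and bearing a methyl group. The third is an azide chain of N3, N5 and N6, bound to C1 through N3. In that chain N5 has a formal positive charge and the terminal atom N6 a formal negative one. N6 is bound to N5 alone. The sequence N9, C1, N3, N5, N6 therefore has N9 and N6 at its two ends.

The reaction as drawn is `C/[N:9]=[C:1](\c1ccoc1)[N:3]=[N+:5]=[N-:6]>>C[n:9]1[c:1](-c2ccoc2)[n:3][n:5][n:6]1`. As drawn, from left to right, this step is an azide-tetrazole ring closure.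

Reading the two sides against each other, N9-N6 forms, and it is the one new bond. No bond breaks as drawn. The product holds a five-membered ring of four nitrogens and one carbon, with the methyl group on a ring nitrogen and the furan ring on the ring carbon. The bond orders are of Wiberg's kind, in the IAO basis and the charges are IAO charges. Further bonds change their order in the step: C1-N3, N9-C1 and N3-N5 as drawn, and N5-N6 by its computed order, though it stays double in the product's Kekulé form. In the reactant as drawn, C1-N3 is single, while N9-C1, N3-N5 and N5-N6 are double. In the product as drawn, all of them lie in the new ring.

Three questions remain open. Where on the path does the transition state lie? How high is the barrier? At what point is the new bond half changed?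

To answer them, energies are needed, and energies are given in electronic energy at B3LYP-D3(BJ)/def2-SVP in the gas phase, unless something else is named, and a barrier is counted from the minimum at the reactant end of the path.

The pair of atoms to watch on the climb is N9 and N6, the two ends of the sequence. 24% into the stretch of the path in which the bonds change, the electronic energy at B3LYP-D3(BJ)/def2-SVP in the gas phase stands at 12.9 kcal/mol above the minimum at the reactant end of the path; N9-N6 is 2.28 Å long (bond order 0.24).

The next thing to locate is the top of the climb. The transition state comes at 32% of the stretch of the path in which the bonds change. Judged by how far the bond changes have come, the transition state is early. The path runs in one stage.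

The height of that top is the barrier. The climb comes out as a 13.1 kcal/mol barrier in electronic energy above the minimum at the reactant end of the path at B3LYP-D3(BJ)/def2-SVP in the gas phase, beside a 13.8 kcal/mol barrier in electronic energy above the minimum at the reactant end of the path at ωB97M-V/def2-TZVP//B3LYP-D3(BJ)/def2-SVP in the gas phase.

Past the top, the same pair of atoms stays the one to look at, and the third question comes up here. N9-N6 is half changed at 59% of the stretch of the path in which the bonds change.

The remaining thing to look at is the new ring with N9 and N6 bonded in it. 96% into the stretch of the path in which the bonds change, the electronic energy at B3LYP-D3(BJ)/def2-SVP in the gas phase stands at 10.5 kcal/mol below the minimum at the reactant end of the path; N9-N6 is 1.46 Å long (bond order 1.10). The point at 96% of that stretch is not the path's end: its energy stands 6.7 kcal/mol above the minimum at the product end of the path. The step comes with a reaction energy of -17.2 kcal/mol in electronic energy between the minima at the two ends of the path at B3LYP-D3(BJ)/def2-SVP in the gas phase.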